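The bonds to be made and broken are carried by the named atoms of `[H]/[N:6]=[C:8](\C#C)[CH:7](C)[C:3](=O)[NH2:4]>>C#C/[C:8]([NH2:6])=[CH:7]\C.O=[C:3]=[NH:4]`. The steps classed with this one are steps that start from one molecule, taken from a public data set and computed anew; they share one pattern of bonds with it: a hydrogen-nitrogen bond forms, a carbon-carbon bond breaks, a hydrogen-nitrogen bond breaks, a carbon-carbon single bond becomes a double bond, a carbon-nitrogen single bond becomes a double bond and a carbon-nitrogen double bond becomes a single bond. For the class it counts which bonds change and which of them share an atom, nothing else in the molecule; no member has more than 10 non-hydrogen atoms. N6-H4 forms, and N4-H4 and C7-C3 break. C3-N4 and C7-C8 each rise to a double bond, and C8-N6 drops to a single bond. The reactant is an open-chain molecule that holds an imine and a primary amide. N6 is the imine nitrogen: it bears a hydrogen and is double-bonded to C8. C8 carries an ethynyl group beside its bond to C7. C7 is a saturated carbon with one hydrogen and a methyl group, and it links C8 to C3, the carbonyl carbon of the amide. C3 bears the oxygen and N4, and N4 bears H4 and a further hydrogen. At the saddle point the reacting atoms form a ring of six atoms. Two molecules leave the step. One is an enamine with the new C7-C8 double bond, in which C8 now bears an amino group built on N6. The other is isocyanic acid, in which C3 now bears only the oxygen and N4, and N4 has one hydrogen left. Both barriers are electronic energies in the gas phase, counted from the minimum at the reactant end of the path, on geometries from B3LYP-D3(BJ)/def2-SVP. From B3LYP/def2-SVP to B3LYP-D3(BJ)/def2-SVP this step's barrier goes from 31.1 kcal/mol to 31.2 kcal/mol: by +0.1 kcal/mol. Of its class 46 steps are computed alike: for them that move has a median of -0.7 kcal/mol, and eight of ten lie between -1.4 kcal/mol and -0.2 kcal/mol: this step lies over the upper end of that span. For a next step of this class computed alike: add the class's median to the barrier at B3LYP/def2-SVP and allow for 0.7 kcal/mol: in eight of ten or more of these steps the sum lay that near the barrier at B3LYP-D3(BJ)/def2-SVP. With nothing added this step's barriers at B3LYP/def2-SVP and at B3LYP-D3(BJ)/def2-SVP lie 0.1 kcal/mol apart; with the median added the sum reads 30.4 kcal/mol and misses by 0.8 kcal/mol: outside the allowance; for this one step adding the median widens the miss. This step is one of the 46 steps counted.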